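`CC(C)(C)/[CH:3]=[N+:2](/C)[O-:8].N#C[C:7]#[C:5]C#N`

Two new bonds to make, C3-C7 and O8-C5, in `CC(C)(C)/[CH:3]=[N+:2](/C)[O-:8].N#C[C:7]#[C:5]C#N>>CC(C)(C)[C@@H:3]1[N:2](C)[O:8][C:5](C#N)=[C:7]1C#N`. No bond is drawn as breaking. C3-N2 drops to a single bond, and C7-C5 is drawn triple on the left and double on the right. As drawn, from left to right, this step is a 1,3-dipolar cycloaddition of a nitrone to an alkyne.

Reading the structures: C3 carries the tert-butyl group and one hydrogen, N2 carries the methyl group and O8, and each alkyne carbon, C5 and C7, carries a cyano group. The formal charges on N2 and O8 are gone in the product, where N2 stays bonded to O8. The product holds a five-membered ring of N2, O8, C5, C7 and C3. At the saddle point, the reacting atoms form a ring of five atoms.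

The saddle point and the minima on both sides were optimised at B3LYP-D3(BJ)/def2-SVP, and every other level in these notes is a single point on those geometries. Open questions: how high does the saddle point stand above the separated molecules, and how far does that figure differ from level to level? And what happens to the reaction energy from one level to another?

For these notes, what follows is electronic energy at B3LYP-D3(BJ)/def2-SVP in the gas phase, with each barrier counted from the separated molecules, wherever nothing else is named. On that footing the step has a barrier of 3.3 kcal/mol at B3LYP-D3(BJ)/def2-SVP in the gas phase, in electronic energy, above the separated molecules. The whole step comes to a reaction energy of -49.9 kcal/mol at B3LYP-D3(BJ)/def2-SVP in the gas phase, in electronic energy, between the separate, relaxed molecules of the two sides.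

Swap the basis set first, which brings in B3LYP-D3(BJ)/6-31G(d). The step then has a barrier of 2.1 kcal/mol at B3LYP-D3(BJ)/6-31G(d)//B3LYP-D3(BJ)/def2-SVP in the gas phase, in electronic energy, above the separated molecules. With B3LYP-D3(BJ)/def2-SVP as the reference, B3LYP-D3(BJ)/6-31G(d)//B3LYP-D3(BJ)/def2-SVP gives a barrier, counted from the separated molecules, that is 1.2 kcal/mol lower, in electronic energy in the gas phase. For the whole step there is a reaction energy of -51.8 kcal/mol at B3LYP-D3(BJ)/6-31G(d)//B3LYP-D3(BJ)/def2-SVP in the gas phase, in electronic energy, between the separate, relaxed molecules of the two sides.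

Same basis set, next name: B3LYP/6-31G(d). What does the saddle point come to there? The calculation gives a barrier of 11.8 kcal/mol at B3LYP/6-31G(d)//B3LYP-D3(BJ)/def2-SVP in the gas phase, in electronic energy, above the separated molecules. With B3LYP-D3(BJ)/def2-SVP as the reference, B3LYP/6-31G(d)//B3LYP-D3(BJ)/def2-SVP gives a barrier, counted from the separated molecules, that is 8.5 kcal/mol higher, in electronic energy in the gas phase. The two sides of the step are separated by a reaction energy of -42.3 kcal/mol at B3LYP/6-31G(d)//B3LYP-D3(BJ)/def2-SVP in the gas phase, in electronic energy, between the separate, relaxed molecules of the two sides.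

Two names remain. With the first of them, the step has a barrier of 4.7 kcal/mol at PBE0-D3(BJ)/def2-TZVP//B3LYP-D3(BJ)/def2-SVP in the gas phase, in electronic energy, above the separated molecules. With B3LYP-D3(BJ)/def2-SVP as the reference, PBE0-D3(BJ)/def2-TZVP//B3LYP-D3(BJ)/def2-SVP gives a barrier, counted from the separated molecules, that is 1.4 kcal/mol higher, in electronic energy in the gas phase. The whole step stands at a reaction energy of -54.0 kcal/mol at PBE0-D3(BJ)/def2-TZVP//B3LYP-D3(BJ)/def2-SVP in the gas phase, in electronic energy, between the separate, relaxed molecules of the two sides.

Now the remaining level, where the saddle point sits at a barrier of 4.8 kcal/mol at ωB97X-D/def2-SVP//B3LYP-D3(BJ)/def2-SVP in the gas phase, in electronic energy, above the separated molecules. With B3LYP-D3(BJ)/def2-SVP as the reference, ωB97X-D/def2-SVP//B3LYP-D3(BJ)/def2-SVP gives a barrier, counted from the separated molecules, that is 1.5 kcal/mol higher, in electronic energy in the gas phase. To close the entry, the whole step comes out with a reaction energy of -57.9 kcal/mol at ωB97X-D/def2-SVP//B3LYP-D3(BJ)/def2-SVP in the gas phase, in electronic energy, between the separate, relaxed molecules of the two sides.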